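`C/[N:8]=[C:3](\C)[O:7][c:5]1ccc(Br)cc1`

Let us begin at the board with what sits around the reacting atoms. N8 carries a methyl group and a double bond to C3. C3 carries a second methyl group and a single bond to O7, and O7 is bonded to C5, a carbon of a benzene ring with a bromine para to it. The reaction as drawn is `C/[N:8]=[C:3](\C)[O:7][c:5]1ccc(Br)cc1>>C[N:8]([C:3](C)=[O:7])[c:5]1ccc(Br)cc1`. Reading across, we see that the C5-N8 bond forms and the C5-O7 bond breaks, while C3-N8 drops to a single bond and O7-C3 rises to a double bond. As drawn, from left to right, this step is a Chapman rearrangement.

What should we make of this from the structures alone? The forecaster pictured N8 attacking C5 with both atoms tethered through C3. The forecaster reasoned that the tether and the disturbance of the ring at C5 would both add to the barrier. From the para bromine one would expect only weak help for the ring in accepting the nitrogen. The forecaster judged the step to lie downhill. The forecaster argued that a new carbonyl group and the delocalization between N8 and that carbonyl should repay the loss of the bond to O7.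

Now we need a scale on the board. Energies are given in electronic energy at ωB97M-V/def2-TZVP//B3LYP-D3(BJ)/def2-SVP in the gas phase, unless something else is named, and a barrier is counted from the reactant at its lowest located minimum. We start from the bare electronic energy, where the calculation gives a barrier of 40.3 kcal/mol in electronic energy above the reactant at its lowest located minimum at ωB97M-V/def2-TZVP//B3LYP-D3(BJ)/def2-SVP in the gas phase. On the height of the climb, the blind forecast of 40.0 kcal/mol for the barrier in electronic energy above the reactant at its lowest located minimum at ωB97M-V/def2-TZVP//B3LYP-D3(BJ)/def2-SVP in the gas phase was 0.3 kcal/mol too low, which counts as a hit.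

Let us walk through the kinds of energy in turn. Zero-point energy enters next, and we write down a barrier of 38.8 kcal/mol in electronic energy with zero-point energy above the reactant at its lowest located minimum at ωB97M-V/def2-TZVP//B3LYP-D3(BJ)/def2-SVP in the gas phase. Enthalpy comes with a barrier of 38.7 kcal/mol in enthalpy above the reactant at its lowest located minimum at ωB97M-V/def2-TZVP//B3LYP-D3(BJ)/def2-SVP in the gas phase. For free energy in the harmonic treatment, we have a barrier of 39.5 kcal/mol in free energy (harmonic, 1 atm) above the reactant at its lowest located minimum at ωB97M-V/def2-TZVP//B3LYP-D3(BJ)/def2-SVP in the gas phase. A change of standard state in that treatment brings a barrier of 39.5 kcal/mol in free energy (harmonic, 1 M) above the reactant at its lowest located minimum at ωB97M-V/def2-TZVP//B3LYP-D3(BJ)/def2-SVP in the gas phase.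

The treatment of low modes after Grimme places the entropy of each vibration between that of a harmonic oscillator and that of a free rotor, closer to the rotor the softer the vibration, and it leaves zero-point energy and enthalpy harmonic. This treatment gives us a barrier of 39.1 kcal/mol in free energy (low modes after Grimme, 1 atm) above the reactant at its lowest located minimum at ωB97M-V/def2-TZVP//B3LYP-D3(BJ)/def2-SVP in the gas phase. Changing the standard state here too, we note a barrier of 39.1 kcal/mol in free energy (low modes after Grimme, 1 M) above the reactant at its lowest located minimum at ωB97M-V/def2-TZVP//B3LYP-D3(BJ)/def2-SVP in the gas phase.

From where are we counting? Each of these barriers starts from the reactant at its lowest located minimum. The minimum at the reactant end of the path is a starting point of its own, and from there we read a barrier of 40.3 kcal/mol in electronic energy above the minimum at the reactant end of the path at ωB97M-V/def2-TZVP//B3LYP-D3(BJ)/def2-SVP in the gas phase.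

Last, let us see where the step leads. The step has a reaction energy of -19.6 kcal/mol in electronic energy between the separate, relaxed molecules of the two sides at ωB97M-V/def2-TZVP//B3LYP-D3(BJ)/def2-SVP in the gas phase. The blind forecast of -18.0 kcal/mol for the reaction energy in electronic energy between the separate, relaxed molecules of the two sides at ωB97M-V/def2-TZVP//B3LYP-D3(BJ)/def2-SVP in the gas phase was 1.6 kcal/mol too high, which counts as a hit. The path has a reaction energy of -17.7 kcal/mol in electronic energy between the minima at the two ends of the path at ωB97M-V/def2-TZVP//B3LYP-D3(BJ)/def2-SVP in the gas phase. We also note a reaction energy of -18.9 kcal/mol in electronic energy between the minima at the two ends of the path at B3LYP-D3(BJ)/def2-SVP in the gas phase.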